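`C[C:2]([O:6][C@H:9](c1ccccc1)[CH:1]=[CH2:5])=[CH2:7]>>C[C:2](=[O:6])[CH2:7][CH2:5]/[CH:1]=[CH:9]/c1ccccc1`

`CC[C@@H:9]([CH:1]=[CH2:5])[O:6][C:2](C)=[CH2:7]>>CC/[CH:9]=[CH:1]/[CH2:5][CH2:7][C:2](C)=[O:6]`

One class holds both reactions shown: taken from left to right as drawn, either one is a Claisen-type [3,3]-sigmatropic rearrangement of an allyl vinyl or allyl aryl ether, sulfide or amine.

One swap separates the two reactions: the group on C9 is phenyl in the phenyl member and ethyl in the ethyl member. The left-hand side of either member is an ether, with O6 bridging C2 and C9. C2 carries a methyl group and a double bond to C7, a methylene end. C9 carries a hydrogen, the varied group and C1, and C1 has a double bond to C5, a second methylene end. The right-hand side of either member is an open-chain ketone: the carbonyl carbon C2 sits on a carbon chain running C7, C5, C1, C9. New on the right is the C7-C5 bond. O6-C9 breaks. C2-O6 rises to a double bond, and C9-C1 rises to a double bond, drawn trans. C7-C2 drops to a single bond, and C1-C5 drops to a single bond. The varied group sits directly on C9, an atom whose bonds change, on both sides. On the left, C9 is a stereocentre bonded to O6. On the right, C9 is an alkene carbon with the varied group on it.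

The reaction energies compared are electronic ones, for the gas phase; which member has the lower, that is the more negative, reaction energy is said only for differences above 1.0 kcal/mol; both reaction energies are defined alike: the difference between the reactant and the product, each at its lowest located minimum, with the left-hand side subtracted; the four numbers rest on the structures optimised at B3LYP-D3(BJ)/def2-SVP.

At M06-2X/def2-TZVP the reaction energy of the phenyl member is -20.4 kcal/mol and that of the ethyl member -17.3 kcal/mol: a difference of 3.1 kcal/mol, and the phenyl member lies lower.

Taken at ωB97M-V/def2-TZVP, the reaction energy is -21.7 kcal/mol in the phenyl member's case and -19.2 kcal/mol in the ethyl member's, so that the phenyl member lies 2.5 kcal/mol lower.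

The difference, the ethyl member's reaction energy less the phenyl member's, is what a formal exchange would cost or give: the ethyl member's reaction forwards together with the phenyl member's backwards.

Putting ωB97M-V/def2-TZVP in place of M06-2X/def2-TZVP shifts the phenyl member's reaction energy by -1.3 kcal/mol and the ethyl member's by -1.9 kcal/mol; that takes the difference from +3.1 kcal/mol to +2.5 kcal/mol: a change of 0.6 kcal/mol.

In this class, where 1,459 pairs of 1,490 reactions are counted, the median sizes are 2.6 kcal/mol for the shift of a reaction energy and 0.3 kcal/mol for the change of a difference; in eight pairs out of ten the change stays at 0.5 kcal/mol or less; a lower member is named at M06-2X/def2-TZVP in 1,037 pairs; at ωB97M-V/def2-TZVP that member stays lower in 982, gives way in none, and the call is too close in 55; this pair is part of that count.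

For one more pair from the class, the difference at M06-2X/def2-TZVP is kept as the estimate at ωB97M-V/def2-TZVP, with 0.5 kcal/mol either way covering eight cases out of ten; the lower member stays the lower in 982 of 1,037 pairs that can be ranked; one reaction energy alone shifts by 2.6 kcal/mol in the median, at least double the 0.3 kcal/mol of a difference; the counts compare one setting with the other and give no verdict on either level.

The rule, applied to this pair, misses by 0.6 kcal/mol, outside the 0.5 kcal/mol allowed; at M06-2X/def2-TZVP as at ωB97M-V/def2-TZVP, the lower reaction energy belongs to the phenyl member.

How often such an estimate holds was counted on some computed cases of the class; for further cases it may hold less often.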